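The ethyl member is `CC/[CH:2]=[N+:4](/C)[O-:3].FC(F)(F)[C:5]#[CH:7]>>CC[C@@H:2]1[N:4](C)[O:3][C:5](C(F)(F)F)=[CH:7]1`, and the acetyl member is `CC(=O)/[CH:2]=[N+:4](/C)[O-:3].FC(F)(F)[C:5]#[CH:7]>>CC(=O)[C@@H:2]1[N:4](C)[O:3][C:5](C(F)(F)F)=[CH:7]1`. Each of the two reactions drawn here, read from left to right, is a 1,3-dipolar cycloaddition of a nitrone to an alkyne.

The single change between the two structures is the group on C2 of the nitrone: an ethyl group in the ethyl member, bonded through its methylene carbon, and an acetyl group in the acetyl member, bonded through its carbonyl carbon. Each nitrone has the chain C2, N4, O3, with a double bond C2-N4, a formal positive charge on N4 and a formal negative charge on O3. N4 carries a methyl group, and C2 carries one hydrogen beside the varied group. The partner in both reactions is the same terminal alkyne, whose triple bond joins C5, which bears the trifluoromethyl group, to C7, which bears a hydrogen. Two bonds form: C2-C7 joins the nitrone carbon to the terminal alkyne carbon, and O3-C5 joins the nitrone oxygen to the carbon with the trifluoromethyl group. C2-N4 drops to a single bond, and the triple bond C7-C5 becomes a double bond. The varied group stands directly on C2, an atom that gains a bond. Each product is a neutral five-membered ring of C2, N4, O3, C5 and C7.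

The zero of both barriers is the separated molecules; the kind of energy and the medium stay the same throughout: electronic energy, in the gas phase; no lower barrier is named where the two lie within 1.0 kcal/mol; no structure is optimised anew for either level: the geometries are those of B3LYP-D3(BJ)/def2-SVP. At B3LYP-D3(BJ)/def2-SVP the barrier is 4.8 kcal/mol for the ethyl member and 4.7 kcal/mol for the acetyl member; with 0.1 kcal/mol between the two, the barriers are too close to call. The ethyl member comes to a barrier of 9.2 kcal/mol at ωB97M-V/def2-TZVP, the acetyl member to one of 8.1 kcal/mol; between the two lies a gap of 1.1 kcal/mol, the acetyl member being the lower. Going from B3LYP-D3(BJ)/def2-SVP to ωB97M-V/def2-TZVP, the barrier of the ethyl member moves by +4.4 kcal/mol, that of the acetyl member by +3.4 kcal/mol; taken as the acetyl member's barrier less the ethyl member's, the gap is -0.1 kcal/mol at B3LYP-D3(BJ)/def2-SVP and -1.1 kcal/mol at ωB97M-V/def2-TZVP, a move of 1.0 kcal/mol. Among 258 counted pairs that 264 reactions of the class form, a barrier's move has a median size of 4.9 kcal/mol, a gap's move one of 0.5 kcal/mol, and eight of ten gaps move by no more than 1.0 kcal/mol; 180 of the pairs have a gap that is called at B3LYP-D3(BJ)/def2-SVP: at ωB97M-V/def2-TZVP the order is kept in 148 of these, turned round in 1 and too close to call in 31; this pair is one of those counted. As for a further pair of this class, the gap at B3LYP-D3(BJ)/def2-SVP stands for the gap at ωB97M-V/def2-TZVP, give or take 1.0 kcal/mol in eight cases of ten; a barrier by itself moves by 4.9 kcal/mol in the median, at least twice as far as a gap (0.5 kcal/mol); these numbers are on the change of level alone, not on how true either level is. The gap of this pair moves by 1.0 kcal/mol, which lies within the 1.0 kcal/mol of eight in ten; and an order that cannot be called at B3LYP-D3(BJ)/def2-SVP is called at ωB97M-V/def2-TZVP: the lower barrier is the acetyl member's.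

How often such an estimate holds was counted on some computed cases of the class; for further cases it may hold less often.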